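`C/[CH:8]=[S+:2]/[O-:1].FC(F)(F)[C:4]#[C:6]C(F)(F)F>>C[C@@H:8]1[S:2][O:1][C:6](C(F)(F)F)=[C:4]1C(F)(F)F`

`N#CC/[CH:8]=[S+:2]/[O-:1].FC(F)(F)[C:4]#[C:6]C(F)(F)F>>N#CC[C@H:8]1[S:2][O:1][C:6](C(F)(F)F)=[C:4]1C(F)(F)F`

Taken from left to right as drawn, the one reaction is a 1,3-dipolar cycloaddition of a sulfine (a thiocarbonyl oxide) to an alkyne and so is the other.

The single change between the two structures is the group on C8: the methyl member carries a methyl group there, and the cyanomethyl member carries a cyanomethyl group, a methylene carbon bonded to C8 with a cyano group at its other end. The left-hand side of each reaction holds two separate molecules. One is the sulfine, in which C8 is doubly bonded to S2 and S2 is singly bonded to O1, with a formal positive charge on S2 and a formal negative charge on O1. The other is an alkyne, with C4 and C6 joined by a triple bond and a trifluoromethyl group on each of these two carbons. The right-hand side of each reaction holds one molecule, built on a five-membered ring of C8, S2, O1, C6 and C4, and its atoms carry formal charges of zero. Two bonds are new on the right-hand side and absent on the left: C8-C4 and O1-C6. C8-S2 drops to a single bond. C4-C6 drops to a double bond. The changed group stands directly on C8 on each side, on one of the atoms whose bonds change: on the left C8 is the sulfine carbon, and on the right it is the ring carbon bonded to S2 and C4.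

Structures are not part of the comparison: reactants and products are those optimised at B3LYP-D3(BJ)/def2-SVP for both levels; a difference of 1.0 kcal/mol or less is too close to call; above that, the lower reaction energy is the more negative or less positive one; both reaction energies are defined alike: the difference between the separate, relaxed molecules of the two sides, with the left-hand side subtracted; gas phase and electronic energy are common to the four reaction energies.

The methyl member has a reaction energy of -71.8 kcal/mol at B3LYP-D3(BJ)/def2-SVP, the cyanomethyl member one of -74.3 kcal/mol; the two differ by 2.5 kcal/mol, with the cyanomethyl member the lower.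

For the reaction energy at B3LYP-D3(BJ)/def2-TZVP the calculation returns -51.1 kcal/mol for the methyl member and -53.4 kcal/mol for the cyanomethyl member, so that the cyanomethyl member lies 2.3 kcal/mol lower.

The cyanomethyl member's reaction energy less the methyl member's equals the energy of an exchange on paper, in which the cyanomethyl member's reaction runs forwards and the methyl member's backwards.

The methyl member's reaction energy shifts by +20.7 kcal/mol between B3LYP-D3(BJ)/def2-SVP and B3LYP-D3(BJ)/def2-TZVP; the cyanomethyl member's shifts by +20.9 kcal/mol; that takes the difference from -2.5 kcal/mol to -2.3 kcal/mol: a change of 0.2 kcal/mol.

From 461 reactions of this class 566 pairs were formed and counted: this change of level shifts a reaction energy by 18.9 kcal/mol and the difference within a pair by 0.6 kcal/mol, median sizes; in eight pairs out of ten the difference changes by at most 1.3 kcal/mol; for the 435 pairs that can be ranked at B3LYP-D3(BJ)/def2-SVP, the ranking at B3LYP-D3(BJ)/def2-TZVP is the same in 389, reversed in none and too close to call in 46; this pair is part of that count.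

Given a further pair from this class, the difference at B3LYP-D3(BJ)/def2-SVP serves as the estimate at B3LYP-D3(BJ)/def2-TZVP, to within 1.3 kcal/mol eight times out of ten; the lower member stays the lower in 389 of 435 pairs that can be ranked; for a single reaction energy the median shift is 18.9 kcal/mol, two times the difference's 0.6 kcal/mol or more; the 1.3 kcal/mol reflects how the differences scatter, not how accurate either level is.

This pair: a change of 0.2 kcal/mol in the difference, within the 1.3 kcal/mol that covers eight pairs in ten; at B3LYP-D3(BJ)/def2-SVP as at B3LYP-D3(BJ)/def2-TZVP, the lower reaction energy belongs to the cyanomethyl member.

How often such an estimate holds was counted on some computed cases of the class; for further cases it may hold less often.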